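Start with what sits where. The nitrone `C/[N+:4]([O-:8])=[CH:5]/c1ccc(Cl)cc1` has a methyl group and O8 on N4, with a formal plus on N4 and a formal minus on O8. C5 is doubly bonded to N4 and carries one hydrogen and the chlorophenyl ring. The alkyne `C[C:7]#[C:3]CC#N` has C7 and C3 joined by the triple bond. C7 carries a methyl group and C3 carries a cyanomethyl arm, with a methylene between the triple bond and the cyano group.

The dipole has two ends and the alkyne has two ends, so there are two ways to pair them. Path 2 is drawn as `C/[N+:4]([O-:8])=[CH:5]/c1ccc(Cl)cc1.C[C:7]#[C:3]CC#N>>C[N:4]1[O:8][C:7](C)=[C:3](CC#N)[C@H:5]1c1ccc(Cl)cc1`: C5-C3 forms and O8-C7 forms. Path 1 is drawn as `C/[N+:4]([O-:8])=[CH:5]/c1ccc(Cl)cc1.C[C:7]#[C:3]CC#N>>C[N:4]1[O:8][C:3](CC#N)=[C:7](C)[C@H:5]1c1ccc(Cl)cc1`: C5-C7 forms and O8-C3 forms. Each path makes one carbon-carbon bond and one carbon-oxygen bond and closes a five-membered ring, so the drawings share their bond types. In each product C5-N4 has dropped to a single bond, C3-C7 stands as a double bond, and neither N4 nor O8 has a formal charge. C5 ends up with four different neighbours: hydrogen, the aryl ring, N4 and a ring carbon. Note to self: the atom labels stay put across both drawings, and only the pairing changes. In path 2 the cyanomethyl arm ends up on the ring carbon next to C5, with the methyl group on the carbon bound to O8. In path 1 the methyl group has the place next to C5, and the cyanomethyl arm sits on the carbon bound to O8.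

What would one expect from these structures alone? The forecaster reasoned that the cyano group would pull electron density through the methylene and leave C3 slightly poorer than C7, but that ranking is probably mistaken: such a pull usually polarises the triple bond towards C3 and leaves C7 the poorer end. The forecaster reasoned that O8 would be the nucleophilic end of the dipole and C5 the electrophilic end. Having taken C3 for the poorer end of the alkyne, the forecaster argued that pairing O8 with C3 and C5 with C7 would be the good match, and that path 1 would offer it. The forecaster argued that path 2 would press the cyanomethyl chain against the aryl ring and would raise the barrier. The forecaster judged that the electronic bias would be weak. The forecaster expected that path 1 would have the lower barrier by a real gap.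

The setting, unless another is named: electronic energy, ωB97M-V/def2-TZVP//B3LYP-D3(BJ)/def2-SVP, the gas phase, with a barrier measured from the separated molecules. The blind forecast that path 1 would have the lower barrier does not hold: the barrier in electronic energy above the separated molecules at ωB97M-V/def2-TZVP//B3LYP-D3(BJ)/def2-SVP in the gas phase on path 1, 14.5 kcal/mol, is higher than that on path 2, 12.6 kcal/mol. On the size of the gap: the blind forecast of 1.5 kcal/mol for the gap by which path 1 would lie below the other, both barriers taken in electronic energy above the separated molecules at ωB97M-V/def2-TZVP//B3LYP-D3(BJ)/def2-SVP in the gas phase, came out 3.4 kcal/mol too large.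

Now the same two barriers as one number. In the calculation, the barrier in electronic energy above the separated molecules at ωB97M-V/def2-TZVP//B3LYP-D3(BJ)/def2-SVP in the gas phase of path 2 lies 1.9 kcal/mol below that of path 1. Path 2 is favoured over path 1, of the paths computed.

What do the two saddle points look like? The reacting atoms form a ring of five atoms at the transition state of each path. A word on terms for these notes: by bond order is meant the Wiberg bond order in the IAO basis, by charge the IAO charge, at B3LYP-D3(BJ)/def2-SVP. The transition state is early in both paths. At the transition state of path 1, O8-C3 and C5-C7 are about equally far along. Setting the paths side by side, the two paths are about the same in the mean share of their change in bond order that the two forming bonds have made, the charge on C5, the charge on O8 and the synchronicity, all at the transition state.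

What differs, then? Look at the two alkyne carbons, the atoms that swap partners between the drawings. The optimised structure of path 2 has C3 with a charge of -0.13 e at the transition state of path 2 and C7 with a charge of 0.04 e. Path 1 has C3 with a charge of 0.00 e at the transition state of path 1 and C7 with a charge of -0.08 e.

Then the far end of each path, the two ring products. The reaction energy in electronic energy between the separate, relaxed molecules of the two sides at ωB97M-V/def2-TZVP//B3LYP-D3(BJ)/def2-SVP in the gas phase on path 1, -46.9 kcal/mol, is higher than that on path 2, -50.7 kcal/mol.

A second pair of barriers to keep beside the first: the barrier in electronic energy above the separated molecules at B3LYP-D3(BJ)/def2-SVP in the gas phase on path 1, 10.2 kcal/mol, is higher than that on path 2, 8.4 kcal/mol.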